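`CC/[CH:1]=[N+:9](/C)[O-:8].CC/[CH:4]=[CH:2]/C=O`

Five atoms make up the ring in which the bonds change: C1, N9 and O8 of one partner, C2 and C4 of the other. The step as drawn is `CC/[CH:1]=[N+:9](/C)[O-:8].CC/[CH:4]=[CH:2]/C=O>>CC[C@@H:1]1[N:9](C)[O:8][C@H:4](CC)[C@H:2]1C=O`. One partner, `CC/[CH:1]=[N+:9](/C)[O-:8]`, has an ethyl group on C1, a double bond between C1 and N9, a methyl group on N9 and a single bond between N9 and O8; N9 carries a positive formal charge and O8 a negative one. The other partner, `CC/[CH:4]=[CH:2]/C=O`, has a double bond between C2 and C4, an ethyl group on C4 and a formyl group on C2. In the drawn result, `CC[C@@H:1]1[N:9](C)[O:8][C@H:4](CC)[C@H:2]1C=O`, the ring runs from C1 through N9, O8, C4 and C2 back to C1, and the formal charges are gone. The ethyl, methyl and formyl groups stay on their atoms.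

A comparison of the two sides gives the changes in the drawing. C1-C2 is a new bond, and O8-C4 is a new bond, so two bonds form. C1-N9 drops to a single bond, and C2-C4 drops to a single bond. The step drawn here, read from left to right, is a 1,3-dipolar cycloaddition of a nitrone to an alkene.

The formyl group on C2 is the reference group for the shape of the computed transition state. That shape is endo: the formyl group points to the side of the dipole's middle atom. It is also s-cis: the carbonyl oxygen stands on the same side of its bond to C2 as the double bond C2-C4. Two questions stay open: how high the barrier is, and where the transition state lies.

The path is now followed from the reactant end. Unless something else is named, an energy here is an electronic energy at B3LYP-D3(BJ)/def2-SVP in the gas phase and a barrier is counted from the complex of the two partners. The charges are IAO charges and the bond orders are of Wiberg's kind, in the IAO basis. The atoms to watch are the pairs C1, C2 and O8, C4. 1% into the stretch of the path in which the bonds change, the electronic energy at B3LYP-D3(BJ)/def2-SVP in the gas phase stands at 3.1 kcal/mol above the complex of the two partners; C1-C2 is 2.89 Å long (bond order 0.03), O8-C4 is 2.44 Å long (0.10).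

How high is the barrier? The calculation gives a barrier of 12.1 kcal/mol above the complex of the two partners, in electronic energy at B3LYP-D3(BJ)/def2-SVP in the gas phase, set beside a barrier of 13.8 kcal/mol above the complex of the two partners, in electronic energy at ωB97M-V/def2-TZVP//B3LYP-D3(BJ)/def2-SVP in the gas phase. The path has a single stage.

Where does the transition state lie? At the transition state the two forming bonds stand, on average, at 42% of their change in bond order; under 40% counts as early and over 60% as late, so it is central; the per cent of the stretch measures something else, the place on the way. 55% of the stretch of the path in which the bonds change lies before the transition state. The same two pairs, C1 with C2 and O8 with C4, are the ones to read there. 55% into the stretch of the path in which the bonds change, the electronic energy at B3LYP-D3(BJ)/def2-SVP in the gas phase stands at 12.1 kcal/mol above the complex of the two partners; C1-C2 is 2.29 Å long (bond order 0.31), O8-C4 is 1.88 Å long (0.49). The path goes on beyond the point at 55% of that stretch: the energy there is still 28.6 kcal/mol above the minimum at the product end of the path. The step has a reaction energy that comes to -16.5 kcal/mol between the minima at the two ends of the path, in electronic energy at B3LYP-D3(BJ)/def2-SVP in the gas phase.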